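I start from the drawing: `CO[C:4](=[CH2:3])/[CH:8]=[CH:1]/OC.N#C[C:7]#[CH:6]>>CO[C:4]1=[CH:8][C@@H:1](OC)[C:7](C#N)=[CH:6][CH2:3]1`. C1 carries a methoxy group, and so does C4, the neighbour of the methylene end C3. C8 stands between them and carries one hydrogen. On the triple bond, C7 carries the cyano group and C6 carries one hydrogen.

Now I connect the ends. C3-C6 forms. C1-C7 forms. That makes two new bonds, and C3, C4, C8, C1, C7 and C6 close into a ring of six atoms. C4-C8 rises to a double bond. C3-C4 drops to a single bond, and C8-C1 drops to a single bond. C6-C7 stands triple on the left and double on the right. C1 ends up as a ring carbon with its methoxy group and one hydrogen, and the cyano group stays on C7.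

The step drawn here, read from left to right, is a Diels-Alder reaction with an alkyne as the dienophile.

Three questions now. How high is the barrier? How does its number move when I go from one kind of energy to the next? From which starting point do I count it?

I need a convention before any number. Here the level is ωB97M-V/def2-TZVP//B3LYP-D3(BJ)/def2-SVP in the gas phase, energies are told in electronic energy and a barrier is measured from the separated molecules, save where something else is named.

I begin with the plain electronic climb, and the calculation places it at a barrier that comes to 17.7 kcal/mol above the separated molecules, in electronic energy at ωB97M-V/def2-TZVP//B3LYP-D3(BJ)/def2-SVP in the gas phase. Zero-point energy is my next layer, which gives a barrier that comes to 18.7 kcal/mol above the separated molecules, in electronic energy with zero-point energy at ωB97M-V/def2-TZVP//B3LYP-D3(BJ)/def2-SVP in the gas phase. Enthalpy comes third, with a barrier that comes to 18.1 kcal/mol above the separated molecules, in enthalpy at ωB97M-V/def2-TZVP//B3LYP-D3(BJ)/def2-SVP in the gas phase.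

The next quantity is the one that enters the rate constant: the reversible work, at constant temperature and pressure, that takes the starting species to the transition state.

I take the harmonic free energy now and write down a barrier that comes to 29.9 kcal/mol above the separated molecules, in free energy (harmonic, 1 atm) at ωB97M-V/def2-TZVP//B3LYP-D3(BJ)/def2-SVP in the gas phase. The low-mode treatment replaces the harmonic one, and I have a barrier that comes to 30.3 kcal/mol above the separated molecules, in free energy (low modes after Grimme, 1 atm) at ωB97M-V/def2-TZVP//B3LYP-D3(BJ)/def2-SVP in the gas phase. The standard state is the last setting I turn. Harmonic modes then give a barrier that comes to 28.0 kcal/mol above the separated molecules, in free energy (harmonic, 1 M) at ωB97M-V/def2-TZVP//B3LYP-D3(BJ)/def2-SVP in the gas phase. With the low modes I get a barrier that comes to 28.4 kcal/mol above the separated molecules, in free energy (low modes after Grimme, 1 M) at ωB97M-V/def2-TZVP//B3LYP-D3(BJ)/def2-SVP in the gas phase.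

Now the zero. So far I have counted from the separated molecules. The two partners also form a complex, and that complex is the minimum at the reactant end of the path. How far apart do the two zeros lie? Counted from the complex of the two partners the barrier in electronic energy at B3LYP-D3(BJ)/def2-SVP in the gas phase is 3.0 kcal/mol higher than counted from the separated molecules. The depth of the complex is no sharp number here: in a double-zeta basis close partners borrow each other's basis functions, and that lowers both the complex and the transition state by a few kcal/mol against the separated molecules.

On the other zero, the electronic climb is a barrier that comes to 19.4 kcal/mol above the complex of the two partners, in electronic energy at ωB97M-V/def2-TZVP//B3LYP-D3(BJ)/def2-SVP in the gas phase. The harmonic free energy gives a barrier that comes to 22.9 kcal/mol above the complex of the two partners, in free energy (harmonic, 1 M) at ωB97M-V/def2-TZVP//B3LYP-D3(BJ)/def2-SVP in the gas phase. With the low modes I get a barrier that comes to 21.6 kcal/mol above the complex of the two partners, in free energy (low modes after Grimme, 1 M) at ωB97M-V/def2-TZVP//B3LYP-D3(BJ)/def2-SVP in the gas phase.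

Where does the step lead? I note a reaction energy of -54.5 kcal/mol between the minima at the two ends of the path, in electronic energy at B3LYP-D3(BJ)/def2-SVP in the gas phase. I close on a reaction energy of -57.0 kcal/mol between the minima at the two ends of the path, in electronic energy at ωB97M-V/def2-TZVP//B3LYP-D3(BJ)/def2-SVP in the gas phase.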